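`[CH2:9]=[S+:3][O-:6].C/[CH:2]=[CH:7]\c1cc(F)cc(F)c1`

Notes to self: one saddle point, many barriers. Start with the drawing. On the alkene, C2 carries a methyl group and C7 carries a phenyl ring with two fluorines. Each alkene carbon also keeps one hydrogen. The other partner is a chain of three atoms: a methylene end, C9, then S3 in the middle with a formal plus charge, then O6 at the far end with a formal minus charge.

The step as drawn: `[CH2:9]=[S+:3][O-:6].C/[CH:2]=[CH:7]\c1cc(F)cc(F)c1>>C[C@@H:2]1[CH2:9][S:3][O:6][C@@H:7]1c1cc(F)cc(F)c1`

Two bonds form, C9-C2 and O6-C7. The ring in the product holds five atoms: C2, C9, S3, O6 and C7. C2-C7 drops to a single bond, and C9-S3 drops to a single bond. The transition state has the five reacting atoms in a ring and is endo, with methyl as the reference group.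

The step drawn here, read from left to right, is a 1,3-dipolar cycloaddition of a sulfine (a thiocarbonyl oxide) to an alkene.

How high is the climb to this saddle point? And what happens to that number when the kind of energy, the level or the medium is changed?

Barriers are counted from the separated molecules; unless something else is named they are given in electronic energy, in the gas phase, at ωB97M-V/def2-TZVP//B3LYP-D3(BJ)/def2-SVP. On that footing the step has a 19.8 kcal/mol barrier in electronic energy above the separated molecules at ωB97M-V/def2-TZVP//B3LYP-D3(BJ)/def2-SVP in the gas phase.

Now walk through the kinds of energy, keeping the same structures. With the zero-point term comes a 21.4 kcal/mol barrier in electronic energy with zero-point energy above the separated molecules at ωB97M-V/def2-TZVP//B3LYP-D3(BJ)/def2-SVP in the gas phase. Next in line is a 20.8 kcal/mol barrier in enthalpy above the separated molecules at ωB97M-V/def2-TZVP//B3LYP-D3(BJ)/def2-SVP in the gas phase. Then comes a 34.1 kcal/mol barrier in free energy (harmonic, 1 atm) above the separated molecules at ωB97M-V/def2-TZVP//B3LYP-D3(BJ)/def2-SVP in the gas phase. The same move on the geometry's own level looks like this in one clause: going from electronic energy to free energy (harmonic, 1 atm) at B3LYP-D3(BJ)/def2-SVP in the gas phase raises the barrier, counted from the separated molecules, by 14.2 kcal/mol.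

A reminder on the low-mode treatment: each vibration's entropy is placed between that of a harmonic oscillator and that of a free rotor, the softer the vibration the closer to the rotor, while zero-point energy and enthalpy stay harmonic. That treatment brings a 34.7 kcal/mol barrier in free energy (low modes after Grimme, 1 atm) above the separated molecules at ωB97M-V/def2-TZVP//B3LYP-D3(BJ)/def2-SVP in the gas phase. Switching the standard state brings a 32.2 kcal/mol barrier in free energy (harmonic, 1 M) above the separated molecules at ωB97M-V/def2-TZVP//B3LYP-D3(BJ)/def2-SVP in the gas phase. The two changes at once bring a 32.8 kcal/mol barrier in free energy (low modes after Grimme, 1 M) above the separated molecules at ωB97M-V/def2-TZVP//B3LYP-D3(BJ)/def2-SVP in the gas phase.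

Now the geometries stay put and the method changes. With the saddle point and the minima on both sides kept as optimised at B3LYP-D3(BJ)/def2-SVP, the barrier in electronic energy above the separated molecules in the gas phase comes to 8.2 kcal/mol at B3LYP-D3(BJ)/def2-SVP, 19.1 kcal/mol at M06-2X/def2-TZVP, 8.4 kcal/mol at PBE0-D3(BJ)/def2-SVP, 16.2 kcal/mol at ωB97X-D/6-311+G(d,p) and 19.8 kcal/mol at ωB97M-V/def2-TZVP. Each of the others, set against the geometry's own level, goes on a line of its own. Going from B3LYP-D3(BJ)/def2-SVP to PBE0-D3(BJ)/def2-SVP//B3LYP-D3(BJ)/def2-SVP, in electronic energy in the gas phase, moves the barrier, counted from the separated molecules, by 0.2 kcal/mol, which counts as about the same. Going from B3LYP-D3(BJ)/def2-SVP to ωB97X-D/6-311+G(d,p)//B3LYP-D3(BJ)/def2-SVP, in electronic energy in the gas phase, raises the barrier, counted from the separated molecules, by 8.0 kcal/mol. Going from B3LYP-D3(BJ)/def2-SVP to M06-2X/def2-TZVP//B3LYP-D3(BJ)/def2-SVP, in electronic energy in the gas phase, raises the barrier, counted from the separated molecules, by 10.9 kcal/mol.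

Last come the continuum models. Going from the gas phase to a conductor-like polarizable continuum model of acetonitrile at B3LYP-D3(BJ)/def2-SVP, in electronic energy, moves the barrier, counted from the separated molecules, by 0.4 kcal/mol, which counts as about the same, and going from the gas phase to the SMD (solvation model based on density) continuum model of acetonitrile at B3LYP-D3(BJ)/def2-SVP, in electronic energy, moves the barrier, counted from the separated molecules, by 0.2 kcal/mol, which counts as about the same. Going from the gas phase to a conductor-like polarizable continuum model of toluene at B3LYP-D3(BJ)/def2-SVP, in electronic energy, moves the barrier, counted from the separated molecules, by 0.3 kcal/mol, which counts as about the same, and going from the gas phase to the SMD (solvation model based on density) continuum model of toluene at B3LYP-D3(BJ)/def2-SVP, in electronic energy, moves the barrier, counted from the separated molecules, by 0.3 kcal/mol, which counts as about the same.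

Where does the step lead? The ring closure has a reaction energy in electronic energy between the minima at the two ends of the path at B3LYP-D3(BJ)/def2-SVP in the gas phase that comes to -36.4 kcal/mol. The path also has a reaction energy in electronic energy between the minima at the two ends of the path at ωB97M-V/def2-TZVP//B3LYP-D3(BJ)/def2-SVP in the gas phase that comes to -31.0 kcal/mol.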